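Here is the step as drawn, `COC[C:8](/[CH:4]=[N:9]/C)=[C:6](\C)[CH3:7]>>COC/[C:8](=[CH:4]/[NH:9]C)[C:6](C)=[CH2:7]`: start with the groups on and next to the reacting atoms.

As drawn, from left to right, this step is a [1,5] sigmatropic shift of hydrogen from a methyl group, cis to the imine carbon and facing the lone pair of nitrogen, to the nitrogen of a 1-azadiene, giving a dienamine.

What sits at each reacting atom? N9 carries a methyl group and is double-bonded to C4, and C4 carries one hydrogen. C7 is a methyl carbon on C6, and H7 is one of its three hydrogens. C6 bears a second methyl group beside C7. C8, the neighbour of both C4 and C6, carries a methoxymethyl group, attached through its methylene carbon.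

What are the two molecules? On the left stands a neutral open-chain imine, with C4 of the imine unit attached to C8 of a carbon-carbon double bond. On the right stands a neutral open-chain isomer: N9 bears the former H7, its methyl group and C4, and C7 is a methylene end on C6.

Which bonds change? H7 passes from C7 to N9, so the H7-N9 bond forms and the H7-C7 bond breaks. C7-C6 rises to a double bond, and C8-C4 rises to a double bond. C6-C8 drops to a single bond, and C4-N9 drops to a single bond.

All energies are electronic energies in the gas phase; a reaction energy is the difference between the reactant and the product, each at its lowest located minimum; the geometries come from B3LYP-D3(BJ)/def2-SVP and stay the same at both levels.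

The reaction energy of this step is 1.2 kcal/mol at M06-2X/def2-TZVP, 2.3 kcal/mol at ωB97M-V/def2-TZVP; the shift is +1.1 kcal/mol.

In this class, with 71 steps counted, the median shift is +1.1 kcal/mol and eight of ten fall between +0.7 kcal/mol and +1.4 kcal/mol; this step, one of those counted, lies inside that span.

As to a further step of the class, its reaction energy at M06-2X/def2-TZVP plus 1.1 kcal/mol stands for the one at ωB97M-V/def2-TZVP, allowing 0.4 kcal/mol, as far as that span reaches from the median; that margin is on the change of level alone.

Worked on this step, 1.2 kcal/mol plus 1.1 kcal/mol makes 2.3 kcal/mol: the value at ωB97M-V/def2-TZVP, to the tenth.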